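Start with the groups on the reacting atoms in `Br[C:1]([CH:2]=[C:10]=[O:4])=[O:9].[CH2:3]=[O:7]>>Br[C:1]1=[CH:2][C:10](=[O:4])[O:7][CH2:3][O:9]1`. The step drawn here, read from left to right, is a [4+2] cycloaddition of an alpha-oxoketene with a carbonyl compound to a 1,3-dioxin-4-one.

In `[O:4]=[C:10]=[CH:2][C:1](=[O:9])Br`, C1 carries the bromine and is double-bonded to O9, an acyl bromide group. C1 is joined by a single bond to C2, which bears one hydrogen. C2 is double-bonded to C10, and C10 is double-bonded to O4, the ketene end of the molecule. C10 carries no hydrogen. The four atoms O9, C1, C2 and C10 thus make an open chain with a double bond at each end. The partner, `[CH2:3]=[O:7]`, is formaldehyde: C3 is a methylene carbon with two hydrogens, double-bonded to O7, and neither atom carries anything else.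

Two bonds form, and each joins the formaldehyde to one end of the chain: O9-C3 and C10-O7. C3-O7 drops to a single bond. At the other end of the story, O9-C1 drops to a single bond, C2-C10 drops to a single bond, and C1-C2 rises to a double bond. As drawn, no bond breaks, and the bromine stays on C1.

The product, `[O:4]=[C:10]1[CH:2]=[C:1](Br)[O:9][CH2:3][O:7]1`, is a six-membered ring of four carbons and two oxygens. In it C1 bears the bromine and O9 and is double-bonded to C2, C3 is a methylene between O7 and O9, and C10 bears O4 as its carbonyl oxygen along with the new link to O7.

Geometries from B3LYP-D3(BJ)/def2-SVP; on them electronic energies in the gas phase, barriers from the complex of the two partners. Counted from the separated molecules this step's barrier at B3LYP-D3(BJ)/def2-SVP is 0.5 kcal/mol: the two first bind to a complex 5.7 kcal/mol below them, and it is from that complex that the climb to the saddle point starts; so the barriers here count from it. The depth of the complex is no sharp number here: in a double-zeta basis close partners borrow each other's basis functions, and that lowers both the complex and the transition state by a few kcal/mol against the separated molecules. At B3LYP-D3(BJ)/def2-SVP this step's barrier is 6.2 kcal/mol, at B3LYP-D3(BJ)/def2-TZVP 7.8 kcal/mol: a move by +1.6 kcal/mol. Of its class 248 steps are computed alike: for them that move has a median of +1.7 kcal/mol, and eight of ten lie between +0.8 kcal/mol and +2.4 kcal/mol: this step lies inside that span. In eight of ten or more of these steps the class's median, added to the barrier at B3LYP-D3(BJ)/def2-SVP, gave the barrier at B3LYP-D3(BJ)/def2-TZVP to within 0.9 kcal/mol: on a next step of the class computed alike allow for that much. For this step too the sum came within the allowance: 7.9 kcal/mol, 0.1 kcal/mol from its barrier at B3LYP-D3(BJ)/def2-TZVP; taken as it is, the barrier at B3LYP-D3(BJ)/def2-SVP misses that at B3LYP-D3(BJ)/def2-TZVP by 1.6 kcal/mol; this step is itself among the 248 steps counted.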